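`C[C:1](C#N)=[N+:4]=[N-:3].CC[C:7](C)=[S:2]`

Let us start with what stands on the board. C1 carries a methyl group and a cyano group and is double-bonded to N4, which is bonded in turn to the terminal N3. On the other molecule, C7 carries a methyl group and an ethyl group and is double-bonded to S2. We write the whole step out: `C[C:1](C#N)=[N+:4]=[N-:3].CC[C:7](C)=[S:2]>>CC[C@:7]1(C)[N:3]=[N:4][C@:1](C)(C#N)[S:2]1`.

As drawn, from left to right, this step is a 1,3-dipolar cycloaddition of a diazo compound to a thiocarbonyl group.

Two bonds form, C1-S2 and N3-C7. C1-N4 drops to a single bond, S2-C7 drops to a single bond, and a ring of five atoms closes: C7, N3, N4, C1 and S2. How high is the saddle point between these two ends? In which kind of energy do we quote it, and from where do we count?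

We fix a convention for the discussion: unless the sentence names something else, read every energy as electronic energy at ωB97M-V/def2-TZVP on geometries from B3LYP-D3(BJ)/def2-SVP in the gas phase and every barrier as measured from the separated molecules. The calculation gives the step a barrier of 7.6 kcal/mol above the separated molecules, in electronic energy at ωB97M-V/def2-TZVP//B3LYP-D3(BJ)/def2-SVP in the gas phase.

Now we walk through the kinds of energy, one at a time. With zero-point energy in the count, the same saddle point has a barrier of 8.8 kcal/mol above the separated molecules, in electronic energy with zero-point energy at ωB97M-V/def2-TZVP//B3LYP-D3(BJ)/def2-SVP in the gas phase. Enthalpy brings us to a barrier of 8.1 kcal/mol above the separated molecules, in enthalpy at ωB97M-V/def2-TZVP//B3LYP-D3(BJ)/def2-SVP in the gas phase. Turning to free energy, we write down a barrier of 22.9 kcal/mol above the separated molecules, in free energy (harmonic, 1 atm) at ωB97M-V/def2-TZVP//B3LYP-D3(BJ)/def2-SVP in the gas phase. The treatment of the low modes comes next, and with it we have a barrier of 22.9 kcal/mol above the separated molecules, in free energy (low modes after Grimme, 1 atm) at ωB97M-V/def2-TZVP//B3LYP-D3(BJ)/def2-SVP in the gas phase.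

A standard state fixes the concentration at which every species is counted, and a free energy meant for dissolved molecules takes the molar one. On that footing the harmonic treatment gives a barrier of 21.0 kcal/mol above the separated molecules, in free energy (harmonic, 1 M) at ωB97M-V/def2-TZVP//B3LYP-D3(BJ)/def2-SVP in the gas phase. The Grimme treatment gives a barrier of 21.0 kcal/mol above the separated molecules, in free energy (low modes after Grimme, 1 M) at ωB97M-V/def2-TZVP//B3LYP-D3(BJ)/def2-SVP in the gas phase.

Now the other question: where does the count begin? The two partners also form a complex at the reactant end of the path, and that minimum is a starting point of its own. Counting from it, we find a barrier of 14.2 kcal/mol above the complex of the two partners, in electronic energy at ωB97M-V/def2-TZVP//B3LYP-D3(BJ)/def2-SVP in the gas phase. The same start in free energy gives a barrier of 19.4 kcal/mol above the complex of the two partners, in free energy (harmonic, 1 atm) at ωB97M-V/def2-TZVP//B3LYP-D3(BJ)/def2-SVP in the gas phase.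

How far apart do the two zeros lie? Counted from the complex of the two partners the barrier in electronic energy at B3LYP-D3(BJ)/def2-SVP in the gas phase is 8.7 kcal/mol higher than counted from the separated molecules. One caution: in a basis of this size each partner borrows the other's basis functions once the two are close, which lowers the complex and the transition state by a few kcal/mol against the separated molecules (basis-set superposition).

We turn now to where the step leads, the ring at the product end.

The path shows a -18.1 kcal/mol reaction energy between the minima at the two ends of the path, in electronic energy at B3LYP-D3(BJ)/def2-SVP in the gas phase.

It also shows a -26.8 kcal/mol reaction energy between the minima at the two ends of the path, in electronic energy at ωB97M-V/def2-TZVP//B3LYP-D3(BJ)/def2-SVP in the gas phase.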